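What has to happen in `O=[C:6]=[CH:7]Cl.c1csc([CH:9]=[O:2])c1>>O=[C:6]1[C@H:7](Cl)[C@H:9](c2cccs2)[O:2]1`, and how high is the barrier for it?

Start with the bonds. Two bonds have to be made: C7-C9, between the chlorine-bearing carbon of the ketene and the aldehyde carbon, and C6-O2, between the central carbon of the ketene and the aldehyde oxygen. No bond breaks outright. What changes instead is the order of two existing bonds: C7-C6 drops to a single bond, and C9-O2 drops to a single bond.

Now take the partners one at a time. In the ketene, C6 carries two double bonds, one to an unlabelled oxygen and one to C7. That oxygen keeps its double bond to C6 through the step. C7 carries the chlorine and one hydrogen, and both stay on it. In the aldehyde, C9 carries one hydrogen, is double-bonded to O2, and is attached to the thiophene ring at the ring carbon next to sulfur. That five-membered ring takes no part in the bond changes, and it is still attached to C9 in the product. No hydrogen moves either: C7 and C9 each keep theirs.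

Then walk round the product, from C6 through C7, C9 and O2 and back to C6. The drawn product is a four-membered lactone, with three carbons and one oxygen in the ring and the carbonyl group as part of it. C6 now has a double bond to its oxygen and single bonds to C7 and O2. C7 and C9 have each become stereocentres, with four different groups apiece.

The next question is the height of the barrier for this step.

Energies are electronic, at B3LYP-D3(BJ)/def2-SVP; the barrier is counted from the complex of the two partners; each number in a solvent rests on single points at the gas-phase geometries and is set against the gas phase; 0.5 kcal/mol or less counts as about the same.

The calculation arrives at a barrier of 18.2 kcal/mol in the gas phase.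

The conductor-like model lowers the barrier by 3.6 kcal/mol in acetonitrile and lowers it by 1.8 kcal/mol in toluene.

SMD lowers the barrier by 4.1 kcal/mol in acetonitrile and lowers it by 2.0 kcal/mol in toluene.

Which of the two continuum models is used, the conductor-like one or SMD, moves the barrier by no more than 0.5 kcal/mol for either solvent.

By charge is meant the IAO charge.

The labelled atoms are C6 and C7 of the ketene and C9 and O2 of the aldehyde, and at them C7-C9 forms, C6-O2 forms, C7-C6 drops to a single bond and C9-O2 drops to a single bond.

The labelled atoms bear 0.18 e less charge, whatever its sign, at the transition state than at the reactant end of the path.

Of every 100 steps computed alike whose labelled atoms bear over 0.10 e less charge, signs aside, at the transition state, acetonitrile in the conductor-like model lowers the barrier in 31, leaves it about the same in 36 and raises it in 33: this step is one of the 31 with the lower barrier; in SMD acetonitrile lowers this step's barrier.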